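Picture yourself with nothing in front of you but two aldehydes and a formate ester. The forecaster thought at once of a four-centre exchange, in which a carbonyl pi bond and a carbon-carbon sigma bond would trade partners. Before we follow that thought, let us read the drawing for ourselves.

What must happen? In `C[CH:1]=[O:6].C=[C:7](C)[CH:5]=O>>C=[C:7](C)[C@@H:1](C)[O:6][CH:5]=O` the atoms are labelled for you. Partner A is `C=[C:7](C)[CH:5]=O`, which bears C5 and C7, and partner B is `C[CH:1]=[O:6]`, which bears C1 and O6. C7-C1 forms and C5-O6 forms. C7-C5 breaks. C1-O6 drops to a single bond. The formyl carbon C5 leaves the alkene carbon C7 and ends up on the oxygen O6, and no ring remains in the product `C=C(C)[C@@H](C)OC=O`.

Now back to the forecast. The forecaster reasoned that an exchange of this kind should be orbitally disfavoured and should therefore cost a great deal of energy. It reasoned that the sigma bond to be cut would be a strong one to an unsaturated carbon, with nothing in the gas phase that could stabilise a leaving group. Some relief was expected from the formyl group, whose own pi system was thought to take up and release electron density during the migration. The forecaster argued that an acyl group should migrate at less cost than a plain alkyl group would. It also thought that the methyl group and the methylene end could steady whatever character would develop on the alkene carbon. The barrier was still expected to stand above those of allowed pericyclic steps. As to position, the forecaster judged that the reaction should be close to thermoneutral, so the saddle point should lie midway. Both the new bond to oxygen and the breaking carbon-carbon bond were expected to be stretched there.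

What does the optimised saddle point look like? The reacting atoms C1, O6, C5 and C7 form a ring of four atoms, and the structure has a single imaginary frequency of 790i cm-1. Take the new bond to oxygen to begin with. The calculation places C5-O6 measuring 1.67 Å at the transition state, to be set beside C5-O6 measuring 1.33 Å at the product end of the path. On that distance, the blind forecast of 1.90 Å for C5-O6 at the transition state came out 0.23 Å too long. And the bond that is being cut? It starts with C7-C5 measuring 1.48 Å at the reactant end of the path, and the saddle point shows C7-C5 measuring 1.81 Å at the transition state. The forecast of 2.00 Å for C7-C5 came out 0.19 Å too long. The remaining new bond completes the geometry, with C7-C1 measuring 1.98 Å.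

How far have the bonds come? You need a convention here: bond orders are Wiberg bond orders in the IAO basis and charges are IAO charges, at B3LYP-D3(BJ)/def2-SVP. In those terms C7-C1 has covered 43% of the way to its product bond order at the transition state, while C5-O6 has covered 47% of the way to its product bond order. For the breaking bond, C7-C5 has covered 45% of the way to its product bond order. You can also ask for the mean: on average the three forming and breaking bonds stand at 45% of their change in bond order. Turning to where the saddle point lies on the path, the blind forecast that the transition state would be central holds: the saddle point is central.

What does it cost to get there? Another convention comes in before any energy: energies are given in electronic energy at ωB97M-V/def2-TZVP//B3LYP-D3(BJ)/def2-SVP in the gas phase, unless something else is named, and a barrier is counted from the separated molecules. You can split the climb between the two molecules at the geometry level. Bending the enal into shape takes 39.8 kcal/mol of electronic energy to distort partner A into its transition-state shape at B3LYP-D3(BJ)/def2-SVP in the gas phase. The other aldehyde needs 17.9 kcal/mol of electronic energy to distort partner B into its transition-state shape at B3LYP-D3(BJ)/def2-SVP in the gas phase. Between the two there is an electronic interaction energy of 0.9 kcal/mol between the two distorted partners at the transition state at B3LYP-D3(BJ)/def2-SVP in the gas phase. The same level yields a barrier in electronic energy above the separated molecules at B3LYP-D3(BJ)/def2-SVP in the gas phase that comes to 58.5 kcal/mol. The refined energy gives a barrier in electronic energy above the separated molecules at ωB97M-V/def2-TZVP//B3LYP-D3(BJ)/def2-SVP in the gas phase that comes to 61.7 kcal/mol. For this height, the blind forecast of 60.0 kcal/mol for the barrier in electronic energy above the separated molecules at ωB97M-V/def2-TZVP//B3LYP-D3(BJ)/def2-SVP in the gas phase came out 1.7 kcal/mol too low, which counts as a hit.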